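`C1CCC(CC1)[C@H](NC(=O)c1nc2[c:2]([cH:6]c(Cl)cc2)[c:5]([n:7]1)-[c:4]1[c:9](ccc[c:3]1[O:1]C)[O:8]C)C(O)=O`

A: Begin with the groups beside the moving bond in this drawing, where C4-C5 joins a benzene ring to a quinazoline. `C1CCC(CC1)[C@H](NC(=O)c1nc2[c:2]([cH:6]c(Cl)cc2)[c:5]([n:7]1)-[c:4]1[c:9](ccc[c:3]1[O:1]C)[O:8]C)C(O)=O`

B: Of the four atoms beside the axis, C9 bears a methoxy group, C3 bears a methoxy group, N7 is bare and C2 belongs to a fused ring. On the benzo ring, H6 sits on the carbon bonded to C2, and the chlorine sits on the next carbon along. In the other ring, the carbon between the ring nitrogens carries an amide leading to an amino acid with a cyclohexyl ring.

A: And what does the moving bond do?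

B: What happens here is a biaryl-type turn through the plane. Every bond stays in place, and the start and the finish share one drawing.

A: Where do the numbers come from?

B: Both energies and geometries are those of a neural network potential, OrbMol v2. Hear the forecast first, made from the drawing and the motion alone.

A: The forecaster saw oxygen on both C3 and C9 and judged that the rings rested nearly perpendicular, with their faces avoiding H6 and the lone pair on N7. It reasoned that conjugation across C4-C5 was too weak to pull the rings toward flatness. In the flat form it took O8 pressing into H6 as the main steric cost, much as in an aryl naphthalene. On the other side it saw O1 meeting N7, with little bulk but with lone pairs repelling unscreened in the gas phase. It then reasoned that the small oxygens, the methyl groups pointing away, and rings free to splay and bend relieved much of the strain. It placed the barrier well below that of a tetra-ortho system, yet still substantial, and it set aside the remote chlorine and the amino acid side chain.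

B: Now the calculation, beginning with the geometry of the passage. At the top C3 faces N7 and C9 faces C2. The twist about C4-C5 reads 12° at the top, against about 60° at the outset and about 65° at the finish.

A: What happens at those contacts?

B: At the top, where C3 meets N7, O1···N7 is down to 2.44 Å. Where C9 passes C2, the nearest approach is O8···H6 at 1.99 Å. A turn about O1-C3 comes with the motion.

A: And the frame around the moving bond?

B: C4-C5 reads 1.51 Å at the top, against 1.49 Å at the outset and 1.49 Å at the finish. At the outset the angle C4-C5-C2 is 122°, at the top 132°, at the finish 122°. At the top the torsion angle C3-C4-C5-C2 comes to 169°.

A: What about the energy?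

B: The scale is gas-phase electronic energy, from the first minimum. The passage costs a barrier of 24.5 kcal/mol. A single initial conformer lies behind the barrier. End minus start is 0.0 kcal/mol, too little to call one the lower.

A: What did the run cover?

B: Only this passage was computed, not the one that brings C3 past C2.

A: And what stands behind the method?

B: The potential approximates ωB97M-V with def2-TZVPD.

A: Now hold the forecast against those numbers.

B: On the barrier the forecaster named 16.0 kcal/mol, which is 8.5 kcal/mol too low. The forecast of 84° for the twist at the start was about 24° too wide.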